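In `COC(OC)[C:3]#[N+:5][CH-:2][C:7](OC)=[O:9]>>COC(OC)[c:3]1[o:9][c:7](OC)[cH:2][n:5]1`, one bond has to be made, C3-O9, and none is drawn as broken outright. Among the changes of order, C3-N5, triple as drawn, drops to a double bond, C7-O9 drops to a single bond, and C2-C7 rises to a double bond. The reactant carries a formal plus charge on N5 and a formal minus charge on C2. C3 bears the dimethoxymethyl group, and C7 bears a methoxy group beside the carbonyl oxygen O9. Both groups stay on these atoms in the product. The product has a five-membered ring.

As drawn, from left to right, this step is a ring closure of a C-acyl nitrile ylide to an oxazole.

How high is the barrier of this step? What number takes its place when the bare electronic energy gives way to another kind of energy, and from which point does the count start?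

Here the level is ωB97M-V/def2-TZVP//B3LYP-D3(BJ)/def2-SVP in the gas phase, energies are told in electronic energy and a barrier is measured from the reactant at its lowest located minimum, save where something else is named. For this saddle point the calculation arrives at a barrier that comes to 8.4 kcal/mol in electronic energy above the reactant at its lowest located minimum at ωB97M-V/def2-TZVP//B3LYP-D3(BJ)/def2-SVP in the gas phase.

Zero-point energy is the vibrational energy that a molecule retains even in its lowest vibrational state. Next comes a barrier that comes to 8.3 kcal/mol in electronic energy with zero-point energy above the reactant at its lowest located minimum at ωB97M-V/def2-TZVP//B3LYP-D3(BJ)/def2-SVP in the gas phase. The following kind of energy carries a barrier that comes to 7.7 kcal/mol in enthalpy above the reactant at its lowest located minimum at ωB97M-V/def2-TZVP//B3LYP-D3(BJ)/def2-SVP in the gas phase. Beside these stands a barrier that comes to 9.5 kcal/mol in free energy (harmonic, 1 atm) above the reactant at its lowest located minimum at ωB97M-V/def2-TZVP//B3LYP-D3(BJ)/def2-SVP in the gas phase. A separate treatment of the low modes leads to a barrier that comes to 9.1 kcal/mol in free energy (low modes after Grimme, 1 atm) above the reactant at its lowest located minimum at ωB97M-V/def2-TZVP//B3LYP-D3(BJ)/def2-SVP in the gas phase. The standard state is the remaining term, and the harmonic count now stands at a barrier that comes to 9.5 kcal/mol in free energy (harmonic, 1 M) above the reactant at its lowest located minimum at ωB97M-V/def2-TZVP//B3LYP-D3(BJ)/def2-SVP in the gas phase. With the low modes treated separately, the count stands at a barrier that comes to 9.1 kcal/mol in free energy (low modes after Grimme, 1 M) above the reactant at its lowest located minimum at ωB97M-V/def2-TZVP//B3LYP-D3(BJ)/def2-SVP in the gas phase.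

The starting point is a separate matter. This step has one reactant, so no pair of separated partners enters the count. A count can also begin at the minimum at the reactant end of the path. For that zero the saddle point has a barrier that comes to 8.4 kcal/mol in electronic energy above the minimum at the reactant end of the path at ωB97M-V/def2-TZVP//B3LYP-D3(BJ)/def2-SVP in the gas phase.

The path ends at the oxazole `COc1cnc(C(OC)OC)o1`. The step has a reaction energy of -20.6 kcal/mol in electronic energy between the minima at the two ends of the path at B3LYP-D3(BJ)/def2-SVP in the gas phase. The step has a reaction energy of -26.8 kcal/mol in electronic energy between the minima at the two ends of the path at ωB97M-V/def2-TZVP//B3LYP-D3(BJ)/def2-SVP in the gas phase.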